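Start with what stays the same in both reactions. The ring molecule is `C[c:3]1o[c:6](C)[cH:4][cH:2]1` each time, and an aldehyde adds across it. For the 3-furyl member the drawing is `C[c:3]1o[c:6](C)[cH:4][cH:2]1.c1cc(C[CH:7]=[O:9])co1>>C[C@:3]12O[C@:6](C)([CH:4]=[CH:2]1)[O:9][C@H:7]2Cc1ccoc1`. Read the atoms off that drawing, and you see two new bonds: C3-C7 forms, joining a ring carbon to the aldehyde carbon, and C6-O9 forms, joining the other ring carbon to the aldehyde oxygen. C7-O9 drops to a single bond, C3-C2 and C4-C6 each drop to a single bond, and C2-C4 rises to a double bond.

What is changed? One group. Look at `c1cc(C[CH:7]=[O:9])co1`: a 3-furyl group stands on the methylene carbon bonded to C7. Now look at `COCC[CH:7]=[O:9]`: a methoxymethyl group stands on that carbon. The varied group sits on no reacting atom; the methylene carbon keeps it one atom off C7, an atom that gains a bond.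

Does this change reach the barrier? Does it reach C3-C7? Does it reach C6-O9? How does the step end? For the energies, the level is ωB97M-V/def2-TZVP//B3LYP-D3(BJ)/def2-SVP in the gas phase, the energies are given in electronic energy and a barrier is counted from the separated molecules, unless something else is named. Going from the methoxymethyl member to the 3-furyl member lowers the barrier in electronic energy above the separated molecules at ωB97M-V/def2-TZVP//B3LYP-D3(BJ)/def2-SVP in the gas phase by 1.6 kcal/mol, from 23.8 kcal/mol to 22.2 kcal/mol.

Now turn to the two transition states. By bond order is meant the Wiberg bond order in the IAO basis, by charge the IAO charge, at B3LYP-D3(BJ)/def2-SVP. In each member the reacting atoms form a ring of six atoms, and the transition state is exo. The varied group hangs on the carbon bonded to C7. The bond to ask about next is C3-C7. How long is it? C3-C7 at the transition state of the methoxymethyl member, 1.90 Å, is longer than that bond at the transition state of the 3-furyl member, 1.86 Å.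

Then take C6-O9, the other new bond, and the charges on the reacting atoms: the two members are about the same in the C6-O9 distance, the charge on C3, the charge on C6, the charge on C7 and the charge on O9, all at the transition state.

Which of the two new bonds has come further? Take the 3-furyl member: C3-C7 is further along than C6-O9 at the transition state of the 3-furyl member. Take the methoxymethyl member: at the transition state of the methoxymethyl member, C3-C7 is further along than C6-O9.

Where on the path does the saddle point stand? The transition state is central in both members.

And where does the step end? The reaction energy in electronic energy between the separate, relaxed molecules of the two sides at ωB97M-V/def2-TZVP//B3LYP-D3(BJ)/def2-SVP in the gas phase for the methoxymethyl member, -2.0 kcal/mol, and that for the 3-furyl member, -1.3 kcal/mol, are about the same.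

Finally, take the method that produced the geometries: the barrier in electronic energy above the separated molecules at B3LYP-D3(BJ)/def2-SVP in the gas phase for the methoxymethyl member, 22.6 kcal/mol, is higher than that for the 3-furyl member, 20.6 kcal/mol.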